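Read from the labelled reaction `COC(=O)O[C:5]1=[C:3](OC)[CH2:2][S:7](=O)(=O)[CH2:1]1>>COC(=O)O[C:5]([C:3](OC)=[CH2:2])=[CH2:1].O=[S:7]=O`, the starting ring carries its substituents on its two alkene carbons: C3 bears a methoxy group, and C5 bears the single-bonded oxygen of a methyl carbonate group. Next to these carbons stand two methylene carbons, C2 on C3 and C1 on C5. Each methylene carbon is bonded to the sulfonyl sulfur S7, which holds two doubly bonded oxygens. The ring as drawn has five members, C1, C5, C3, C2 and S7, and its one carbon-carbon double bond is C3-C5. Neither substituted alkene carbon is bonded to S7, so the methoxy and carbonate groups stand one bond away from the sulfur's carbon neighbours. The product side shows what has to happen. The sulfur departs with its two oxygens as `O=[S:7]=O`, and the four ring carbons stay joined as an open chain in the diene `[CH2:2]=[C:3](OC)[C:5](=[CH2:1])OC(=O)OC`, whose two ends are methylene groups. Both groups on the alkene carbons reach the diene intact, on the same carbons. Counting bonds, two single bonds to sulfur must go, no bond forms between atoms that were apart, and the one double bond of the ring gives way to two double bonds in the chain. What remains to ask is how high the saddle point of this single step stands. Each number in a solvent rests on single points at the gas-phase geometries, in electronic energy at B3LYP-D3(BJ)/def2-SVP, and is set against the gas phase; the barrier is counted from the minimum at the reactant end of the path; up to 0.5 kcal/mol counts as about the same. The calculation gives the extrusion of S7 a barrier of 13.9 kcal/mol in the gas phase. For acetonitrile, the conductor-like model raises the barrier by 1.4 kcal/mol; SMD raises it by 1.3 kcal/mol. For toluene, the conductor-like model raises the barrier by 0.9 kcal/mol; SMD raises it by 0.8 kcal/mol. In the conductor-like model the barrier comes out about the same in acetonitrile and in toluene: 0.5 kcal/mol apart. Charges are IAO charges. The labelled atoms are the four ring carbons C1, C2, C3 and C5 and the sulfur S7 as drawn; at them C2-S7 breaks, C1-S7 breaks, C2-C3 rises to a double bond, C5-C1 rises to a double bond, and C3-C5 drops to a single bond. Signs aside, the labelled atoms bear 0.47 e less charge at the transition state than at the reactant end of the path. In every 100 steps computed alike whose labelled atoms bear over 0.10 e less charge, signs aside, at the transition state, acetonitrile in the conductor-like model lowers the barrier in 31, raises it in 32 and leaves it about the same in 37: this step belongs to the 32 with the higher barrier; in SMD acetonitrile raises this step's barrier. On the same geometries the more reliable ωB97M-V/def2-TZVP gives this step a gas-phase barrier of 28.9 kcal/mol.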